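Look at what sits at the reacting atoms in `CCC(=O)[C:3]#[N+:2][S-:4].CC(C)(C)[C:6]#[CH:8]>>CCC(=O)[c:3]1[n:2][s:4][cH:8][c:6]1C(C)(C)C`. As drawn, from left to right, this step is a 1,3-dipolar cycloaddition of a nitrile sulfide to an alkyne.

The nitrile sulfide `CCC(=O)[C:3]#[N+:2][S-:4]` is a chain of three atoms: C3, N2 and S4. C3 carries a ketone group: the carbonyl carbon is bonded directly to C3 and also bears an ethyl group. N2 carries the positive formal charge and has no substituent; it is joined to C3 by a triple bond and to S4 by a single bond. S4 stands at the end of the chain, bears the negative formal charge and has no other neighbour.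

The alkyne `CC(C)(C)[C:6]#[CH:8]` brings two reacting carbons, C6 and C8, joined by a triple bond. C6 bears a tert-butyl group, whose central carbon is bonded to three methyl groups. C8 is the terminal carbon and bears one hydrogen.

Two bonds form, and they join the ends of the chain to the two alkyne carbons. C3-C6 is a new bond between the carbon with the ketone group and the carbon with the tert-butyl group. S4-C8 is a new bond between the sulfur and the terminal carbon. N2 takes no new partner. C3-N2 and C6-C8, each drawn as a triple bond on the left, are drawn as ring bonds on the right.

The product `CCC(=O)c1nscc1C(C)(C)C` has a new five-membered ring of one nitrogen, one sulfur and three carbons, and it carries no formal charges. The ketone group and the tert-butyl group stand on neighbouring ring carbons, and the hydrogen stays on the ring carbon bonded to sulfur.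

Counted from the separated molecules: electronic energies, gas phase, geometries from B3LYP-D3(BJ)/def2-SVP throughout. From B3LYP-D3(BJ)/def2-SVP to B3LYP-D3(BJ)/def2-TZVP this step's barrier goes from 8.5 kcal/mol to 11.3 kcal/mol: by +2.8 kcal/mol. Among the 298 steps of its class computed alike the median move is +2.4 kcal/mol; between +1.8 kcal/mol and +3.4 kcal/mol lie eight of ten: this step lies inside that span. The barrier at B3LYP-D3(BJ)/def2-SVP with the class's median added came within 1.0 kcal/mol of the barrier at B3LYP-D3(BJ)/def2-TZVP in eight of ten or more of these steps: allow for as much on a next step of the class. Tried on this step: 10.9 kcal/mol expected, 11.3 kcal/mol found at B3LYP-D3(BJ)/def2-TZVP: off by 0.4 kcal/mol, inside the allowance.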